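`O=[C:5]1[CH2:6][CH2:9][C@H:8]1F>>O=[C:5]=[CH:8]F.[CH2:6]=[CH2:9]` and `N#CC[C@H:8]1[CH2:9][CH2:6][C:5]1=O>>N#CC[CH:8]=[C:5]=O.[CH2:9]=[CH2:6]`.

The two reactions shown share their class: either one, taken from left to right as drawn, is a [2+2] cycloreversion of a cyclobutanone to a ketene and an alkene.

Both reactions start from a single cyclobutanone whose ring runs from C5 through C6, C9 and C8 back to C5, with C5 as the carbonyl carbon. Both end in two separate molecules: a ketene built on C5 and C8, and ethylene built on C6 and C9. The ring bonds C8-C9 and C6-C5 are gone on the right-hand side. Each of C8-C5 and C9-C6 rises to a double bond. The one group that is changed stands on C8: the fluoro member has a fluorine atom there, and the cyanomethyl member has a cyanomethyl group, whose methylene carbon links the cyano group to C8. On the left-hand side the group sits on this ring carbon, an atom whose bonds change. On the right-hand side it sits on the same atom, C8, the ketene carbon bonded to C5.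

The reaction energies compared come from the single level B3LYP-D3(BJ)/def2-SVP, for the gas phase; the same structures, optimised at B3LYP-D3(BJ)/def2-SVP, are used for both kinds of energy, and the harmonic frequencies come from that level; two reaction energies within 1.0 kcal/mol of each other are too close to call; otherwise the more negative one is named as the lower; one definition serves both members: right-hand side less left-hand side, taken between the separate, relaxed molecules of the two sides; each free energy is that of ideal gases at 1 atm and 298.15 K; both reactions split one molecule into two; the entropy gained with the new free motion enters only the free energy, with a minus sign.

Taken in electronic energy, the reaction energy is 43.5 kcal/mol in the fluoro member's case and 33.0 kcal/mol in the cyanomethyl member's; the difference comes to 10.5 kcal/mol, and the lower value belongs to the cyanomethyl member.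

In free energy, 27.6 kcal/mol is computed as the reaction energy of the fluoro member, 17.0 kcal/mol as that of the cyanomethyl member: the cyanomethyl member is lower in reaction energy by 10.6 kcal/mol.

On paper, the cyanomethyl member's reaction forwards and the fluoro member's backwards add up to an exchange, whose energy is the cyanomethyl member's reaction energy less the fluoro member's.

The fluoro member's reaction energy shifts by -15.9 kcal/mol between electronic energy and free energy; the cyanomethyl member's shifts by -16.0 kcal/mol; the difference was -10.5 kcal/mol and becomes -10.6 kcal/mol: a change of 0.1 kcal/mol.

For 49 pairs from 48 reactions of the class, signs aside, the median is 16.2 kcal/mol for a reaction energy's shift and 0.4 kcal/mol for a difference's change, and 0.7 kcal/mol bounds the change in eight pairs out of ten; for the 38 pairs that can be ranked in electronic energy, the ranking in free energy is the same in 38, reversed in none and too close to call in none; that count includes this pair.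

In the case of one more pair from this class, the difference in electronic energy serves as the estimate in free energy, to within 0.7 kcal/mol eight times out of ten; of the 38 ranked pairs the ranking survives in 38; one reaction energy alone shifts by 16.2 kcal/mol in the median, at least double the 0.4 kcal/mol of a difference; the 0.7 kcal/mol reflects how the differences scatter, not how accurate the harmonic treatment is.

In this pair the difference changes by 0.1 kcal/mol, within the rule's 0.7 kcal/mol; the cyanomethyl member stays the lower member, in electronic energy and in free energy.

How often such an estimate holds was counted on some computed cases of the class; for further cases it may hold less often.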